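Methoxymethyl member: `COC[N:4]=[N+:3]=[N-:1].C/[CH:6]=[CH:7]\[N+](=O)[O-]>>COC[N:4]1[N:3]=[N:1][C@H:7]([N+](=O)[O-])[C@@H:6]1C`. Methyl member: `C[N:4]=[N+:3]=[N-:1].C/[CH:6]=[CH:7]\[N+](=O)[O-]>>C[N:4]1[N:3]=[N:1][C@H:7]([N+](=O)[O-])[C@@H:6]1C`.

One class holds both reactions shown: taken from left to right as drawn, either one is a 1,3-dipolar cycloaddition of an azide to an alkene.

Same in both: the alkene, with a C6-C7 double bond, a methyl group on C6 and a nitro group on C7, and the azide chain N4, N3, N1, which carries the varied group on N4. Each left-hand side is two separate molecules, azide plus alkene, and each right-hand side is one molecule. That molecule holds a five-membered ring, running N4, N3, N1, C7, C6 and back to N4. New on the right: N4-C6 and N1-C7. Two bonds form, and they close the ring. C6-C7 drops to a single bond, and so does N4-N3. On the left N3 carries a formal plus charge and N1 a formal minus charge; on the right both are neutral. Note to self: the methyl group on C6 belongs to the alkene and is a different group from the one that names the methyl member. The changed group is the substituent on N4: methoxymethyl in the methoxymethyl member, methyl in the methyl member. On both sides of each reaction it sits directly on N4, an atom whose bonds change. In the methoxymethyl member, the group's carbon is bonded to N4 and its oxygen is bonded to that carbon.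

The level B3LYP-D3(BJ)/def2-SVP and electronic energy are common to the four reaction energies; one definition serves both members: right-hand side less left-hand side, taken between the separate, relaxed molecules of the two sides; two reaction energies within 1.0 kcal/mol of each other are too close to call; otherwise the more negative one is named as the lower; in the solvent model no structure is relaxed again: reactants and products stand as optimised in the gas phase.

For the reaction energy in the gas phase the calculation returns -29.3 kcal/mol for the methoxymethyl member and -27.4 kcal/mol for the methyl member; the difference comes to 1.9 kcal/mol, and the lower value belongs to the methoxymethyl member.

In a conductor-like polarizable continuum model of acetonitrile the reaction energy of the methoxymethyl member is -29.6 kcal/mol and that of the methyl member -28.7 kcal/mol: a difference of 0.9 kcal/mol, too close to call.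

Subtracting the methoxymethyl member's reaction energy from the methyl member's gives the energy of a formal exchange: the methyl member's reaction forwards, the methoxymethyl member's backwards.

The step from the gas phase to the conductor-like model of acetonitrile changes the reaction energy of the methoxymethyl member by -0.3 kcal/mol and that of the methyl member by -1.3 kcal/mol; the difference was +1.9 kcal/mol and becomes +0.9 kcal/mol: a change of 1.0 kcal/mol.

For 837 counted pairs from 758 reactions of the class, by size, reaction energies shift by 1.0 kcal/mol in the median and differences change by 0.5 kcal/mol; eight in ten differences change by no more than 1.3 kcal/mol; of 574 pairs with a lower member in the gas phase, that member is still the lower in the conductor-like model of acetonitrile in 505, the other one in 8, and the call is too close in 61; this pair was itself counted for the class.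

For one more pair from the class, the difference in the gas phase is kept as the estimate in the conductor-like model of acetonitrile, with 1.3 kcal/mol either way covering eight cases out of ten; the ranking is kept in 505 of 574 ranked pairs; for a single reaction energy the median shift is 1.0 kcal/mol: at least twice a difference's 0.5 kcal/mol; whether the continuum model is right in itself, these counts do not say.

For this pair the rule is off by 1.0 kcal/mol, a miss within the 1.3 kcal/mol that covers eight pairs in ten; and a ranking is possible in the gas phase (the methoxymethyl member lower) but not in the conductor-like model of acetonitrile.

How often such an estimate holds was counted on some computed cases of the class; for further cases it may hold less often.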